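Which bonds change in `[BH3-:9][NH3+:7].CCC[N:8]=[C:5](C)C>>[BH2:9][NH2:7].CCC[NH:8][CH:5](C)C`, what barrier does the calculation give for this step, and what does that say for a next step of its class? As drawn, from left to right, this step is a transfer of two hydrogens from an amine borane to an imine.

Bonds H7-N8 and H9-C5 have to be made, and bonds H7-N7 and B9-H9 have to be broken. In the amine borane `[BH3-:9][NH3+:7]`, boron B9 is joined to nitrogen N7 by a single bond, with a formal minus charge on B9 and a formal plus charge on N7. B9 carries three hydrogens, H9 among them, and N7 carries three, H7 among them. The imine `CCC[N:8]=[C:5](C)C` has its double bond between C5 and N8, with a propyl group on N8 and two methyl groups on C5. C5-N8 drops to a single bond. In the secondary amine `CCC[NH:8][CH:5](C)C`, N8 now bears the former H7 and C5 bears the former H9, and the uncharged `[BH2:9][NH2:7]` keeps two hydrogens each on B9 and N7.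

The geometries come from B3LYP-D3(BJ)/def2-SVP; the barriers, electronic energies in the gas phase, count from the separated molecules. This step's barrier reads 9.8 kcal/mol at M06-2X/def2-TZVP and 11.1 kcal/mol at ωB97M-V/def2-TZVP, a move by +1.3 kcal/mol. Over 73 steps of the class, computed alike, that change has a median of +1.6 kcal/mol; its middle eight tenths run from +1.0 kcal/mol to +2.2 kcal/mol: this step lies inside that span. For a next step computed alike expect the barrier at ωB97M-V/def2-TZVP within 0.6 kcal/mol of its barrier at M06-2X/def2-TZVP plus the class's median: eight of ten or more of the counted steps lay inside. 1.3 kcal/mol is this step's miss with nothing added, 0.3 kcal/mol its miss with the median added (9.8 kcal/mol gives 11.4 kcal/mol, against 11.1 kcal/mol at ωB97M-V/def2-TZVP); the second is within the allowance. None of the 73 steps counted is this step.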